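The bonds to be made and broken can be read from `C/[CH:5]=[CH:3]/[CH2:7][SiH2:9]c1cccc(Cl)c1>>C[C@@H:5]([CH:3]=[CH2:7])[SiH2:9]c1cccc(Cl)c1`: Si9-C5 forms and Si9-C7 breaks. The step drawn here, read from left to right, is a 1,3-silyl shift of an allylsilane. Si9 carries two hydrogens and a chlorophenyl ring with its chlorine in the meta position, and these groups keep their connections to silicon throughout. The carbon skeleton changes as well: C3-C5 drops to a single bond and C7-C3 rises to a double bond. In the reactant, C7 is a methylene end, C5 bears the methyl group, and C3 stands between them, so silicon passes from one end of this unit to the other. In the product, C5 is a stereocentre, bearing hydrogen, the methyl group, Si9 and the vinyl group made up of C3 and C7.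

Several questions are open. How long are the two bonds to silicon at the transition state? Has one of them changed more than the other? Where between reactant and product does the transition state lie? And which of the reacting atoms takes up charge?

The calculation locates a saddle point with a single imaginary frequency of 374i cm-1, and the path has a single stage. The optimised structure has 2.29 Å for Si9-C5 and 2.33 Å for Si9-C7 at the transition state. For scale, the path has Si9-C7 at 1.90 Å at the reactant end of the path and Si9-C5 at 1.91 Å at the product end of the path.

Bond orders take the comparison further. Bond orders are Wiberg bond orders in the IAO basis and charges are IAO charges, at B3LYP-D3(BJ)/def2-SVP. The two bonds to silicon stand at an Si9-C5 bond order of 0.29 at the transition state and an Si9-C7 bond order of 0.27. Si9-C5 has covered 31% of the way to its product bond order, and Si9-C7 has covered 72% of the way to its product bond order. Si9-C7 is further along than Si9-C5 at the transition state, with a synchronicity of 0.60 at the transition state. In the carbon skeleton, the saddle point has a C3-C5 bond order of 1.29 at the transition state and a C7-C3 bond order of 1.28. The two forming and breaking bonds have made 52% of their change in bond order on average, and this is a central transition state.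

Now the charges, taken atom by atom. Silicon has a charge of 0.79 e on Si9 at the reactant end of the path and a charge of 0.86 e on Si9 at the transition state. The receiving carbon has a charge of -0.14 e on C5 at the reactant end of the path and a charge of -0.26 e on C5 at the transition state. The departing carbon has a charge of -0.51 e on C7 at the reactant end of the path and a charge of -0.47 e on C7 at the transition state.

What remains is the energy of the step: how high is the barrier, and where does the path end? The level is ωB97M-V/def2-TZVP//B3LYP-D3(BJ)/def2-SVP in the gas phase and the energies are given in electronic energy, unless something else is named; a barrier is counted from the reactant at its lowest located minimum. The calculation gives a barrier in electronic energy above the reactant at its lowest located minimum at ωB97M-V/def2-TZVP//B3LYP-D3(BJ)/def2-SVP in the gas phase that comes to 46.1 kcal/mol. The step closes with a 3.5 kcal/mol reaction energy in electronic energy between the separate, relaxed molecules of the two sides at ωB97M-V/def2-TZVP//B3LYP-D3(BJ)/def2-SVP in the gas phase.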